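The bonds to make and break can be read off `C[N+:3](=[CH2:4])[CH-:5]/[CH:10]=[C:8](/C(=O)C(F)(F)F)[CH3:9]>>C[N:3]([CH3:4])/[CH:5]=[CH:10]\[C:8](C(=O)C(F)(F)F)=[CH2:9]`: H9-C4 forms and H9-C9 breaks. C9 is the methyl carbon on C8, and C4 is the methylene carbon on N3. Along the skeleton from one to the other the atoms run C9, C8, C10, C5, N3, C4, so H9 leaves one end of this chain and arrives at the other. The drawing rearranges the chain in between. C9-C8 rises to a double bond, C8-C10 drops to a single bond, C10-C5 rises to a double bond, and N3-C4 drops to a single bond. On the left, N3 carries a formal positive charge and C5 a formal negative charge; on the right, both are neutral as drawn. C8 keeps its carbonyl group with the trifluoromethyl group on it, and N3 keeps its methyl group from start to finish.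

As drawn, from left to right, this step is a [1,6] shift of hydrogen from a methyl group, cis to the dipole on the far carbon of the vinyl group, to the methylene end of a vinyl azomethine ylide, giving an N-methyl-1-aminodiene.

How high is the saddle point that H9 has to pass? How much does that height depend on the method used to score the same structures? What does a surrounding solvent do to it? And how far does the path end from where it began?

Barriers need stated terms: unless something else is named, an energy here is an electronic energy at ωB97M-V/def2-TZVP on geometries from B3LYP-D3(BJ)/def2-SVP in the gas phase and a barrier is counted from the minimum at the reactant end of the path. Carrying H9 from C9 to C4 costs a barrier of 7.4 kcal/mol at ωB97M-V/def2-TZVP//B3LYP-D3(BJ)/def2-SVP in the gas phase, in electronic energy, above the minimum at the reactant end of the path.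

The same structures can be scored with other methods, and the chemist reading this wants them side by side. On the geometries optimised at B3LYP-D3(BJ)/def2-SVP, the saddle point's and those of the minima on both sides, the barrier in electronic energy above the minimum at the reactant end of the path in the gas phase comes to 5.6 kcal/mol at B3LYP-D3(BJ)/def2-SVP, 7.3 kcal/mol at M06-2X/6-311+G(d,p), 5.6 kcal/mol at PBE0-D3(BJ)/def2-TZVP, 6.8 kcal/mol at ωB97X-D/def2-TZVP and 7.4 kcal/mol at ωB97M-V/def2-TZVP.

Each of these methods can then be held against the one that built the geometries. For a start, in electronic energy in the gas phase, the change from B3LYP-D3(BJ)/def2-SVP to M06-2X/6-311+G(d,p)//B3LYP-D3(BJ)/def2-SVP raises the barrier, counted from the minimum at the reactant end of the path, by 1.7 kcal/mol. Next in the row, in electronic energy in the gas phase, the change from B3LYP-D3(BJ)/def2-SVP to ωB97X-D/def2-TZVP//B3LYP-D3(BJ)/def2-SVP raises the barrier, counted from the minimum at the reactant end of the path, by 1.2 kcal/mol. The remaining comparison is this one: in electronic energy in the gas phase, the change from B3LYP-D3(BJ)/def2-SVP to PBE0-D3(BJ)/def2-TZVP//B3LYP-D3(BJ)/def2-SVP moves the barrier, counted from the minimum at the reactant end of the path, by 0.0 kcal/mol: the two values count as about the same.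

Two solvents remain, each treated with two continuum models. In the first solvent, the barrier, counted from the minimum at the reactant end of the path, rises by 2.0 kcal/mol on the way from the gas phase into a conductor-like polarizable continuum model of acetonitrile, at B3LYP-D3(BJ)/def2-SVP, in electronic energy. Staying with that solvent and changing the model, the barrier, counted from the minimum at the reactant end of the path, rises by 1.9 kcal/mol on the way from the gas phase into the SMD (solvation model based on density) continuum model of acetonitrile, at B3LYP-D3(BJ)/def2-SVP, in electronic energy. Turning to the other solvent, the barrier, counted from the minimum at the reactant end of the path, moves by 1.0 kcal/mol on the way from the gas phase into a conductor-like polarizable continuum model of toluene, at B3LYP-D3(BJ)/def2-SVP, in electronic energy: the two values count as about the same. With its second model, the barrier, counted from the minimum at the reactant end of the path, moves by 0.8 kcal/mol on the way from the gas phase into the SMD (solvation model based on density) continuum model of toluene, at B3LYP-D3(BJ)/def2-SVP, in electronic energy: the two values count as about the same.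

Where does the step end, once the former H9 sits on C4 and the formal charges are gone?

The path shows a -12.3 kcal/mol reaction energy at B3LYP-D3(BJ)/def2-SVP in the gas phase, in electronic energy, between the minima at the two ends of the path.

The step shows a -16.9 kcal/mol reaction energy at ωB97M-V/def2-TZVP//B3LYP-D3(BJ)/def2-SVP in the gas phase, in electronic energy, between the minima at the two ends of the path.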